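Notes to self on the hydrogen swap between `NC(=O)O` and `CCO`, written out in full as `N[C:7](O)=[O:8].C[CH2:9][OH:4]>>N[CH:7](O)[OH:8].C[CH:9]=[O:4]`.

Start with what sits where. C7 is the carbonyl carbon of the acid partner and carries an amino group, a hydroxyl group and the doubly bonded O8. On the alcohol partner, C9 carries a methyl group, the hydrogen H9 and the hydroxyl oxygen O4, which holds H4. The products are `N[CH:7](O)[OH:8]` and `C[CH:9]=[O:4]`. Two hydrogens cross over. C9-H9 breaks and C7-H9 forms. H4-O4 breaks and O8-H4 forms. C9-O4 rises to a double bond, and C7-O8 drops to a single bond. Counting round C9, H9, C7, O8, H4 and O4, the reacting atoms close a ring of six.

What would one guess from the drawing alone? The forecaster reasoned that moving a hydride onto a carbonyl carbon should be costly when no metal or strong acid helps. It thought that the amino and hydroxyl groups on C7 would push electron density into the carbonyl group and should make that carbon a poor taker of hydride. The forecaster judged that the single methyl group on C9 would give only some help to the carbonyl group growing there. It expected a high barrier on those grounds. On the sequence, the forecaster pictured H4 as already bridging O4 and O8 in the complex. It reasoned that O8 would pick up negative charge as the hydride moves and would then pull H4 across, so that the loosening of H4-O4 should come slightly ahead of the making of O8-H4. The forecaster held that the hydride shift and the heavy-atom changes would shape the transition state, which it expected in the middle of the path. It expected the proton motion to be coupled to the hydride motion through the ring, so the whole change should run in a single stage.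

Two conventions before any numbers: barriers are counted from the complex of the two partners; unless something else is named they are given in electronic energy, in the gas phase, at B3LYP-D3(BJ)/def2-SVP. Also, the bond orders are of Wiberg's kind, in the IAO basis.

Now walk the path from the reactant end. The things to watch are the two hydrogens, each between its old and its new partner atom. For the calculation, 26% into the stretch of the path in which the bonds change, the electronic energy at B3LYP-D3(BJ)/def2-SVP in the gas phase stands at 37.3 kcal/mol above the complex of the two partners; C7-H9 is 1.64 Å long (bond order 0.14), O8-H4 is 1.43 Å long (0.19), C9-H9 is 1.13 Å long (0.80), H4-O4 is 1.00 Å long (0.68).

Next question: how high is the top? The calculation gives a 52.6 kcal/mol barrier in electronic energy above the complex of the two partners at B3LYP-D3(BJ)/def2-SVP in the gas phase. Beside it stands a 55.8 kcal/mol barrier in electronic energy above the complex of the two partners at ωB97M-V/def2-TZVP//B3LYP-D3(BJ)/def2-SVP in the gas phase. On the height, the blind forecast of 42.0 kcal/mol for the barrier in electronic energy above the complex of the two partners at B3LYP-D3(BJ)/def2-SVP in the gas phase came out 10.6 kcal/mol too low.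

Where on the path does the top lie? According to the calculation, the transition state comes at 48% of the stretch of the path in which the bonds change. On that placement, the blind forecast that the transition state would be central holds: judged by how far the bond changes have come, the transition state is central.

Then the product end, where H9 and H4 should be checked against C7 and O8. In the calculation, 98% into the stretch of the path in which the bonds change, the electronic energy at B3LYP-D3(BJ)/def2-SVP in the gas phase stands at 39.1 kcal/mol above the complex of the two partners; C7-H9 is 1.11 Å long (bond order 0.83), O8-H4 is 0.98 Å long (0.76), C9-H9 is 1.75 Å long (0.09), H4-O4 is 1.66 Å long (0.10).

Do the two new bonds to hydrogen keep pace? The calculation finds that along the path O8-H4 and C7-H9 change together. On the proton's own two bonds, the blind forecast that H4-O4 would change before O8-H4 along the path stays open: the calculation does not settle it. On the shape of the path, the forecast that the path would run in one stage holds: along the path the bonds change in one stage.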